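Let us put one molecule on the board and draw two arrows out of it. We start from a five-membered ring ketone, written for the E-alkene path as `C[C@@H:1]1[CH:2]=[C:5](c2ccc(F)cc2)[CH2:4][C:7]1=[O:8]` and for the Z-alkene path as `C[C@H:1]1[CH:2]=[C:5](c2ccc(F)cc2)[CH2:4][C:7]1=[O:8]`: the same atoms and the same connections, with the centre at C1 written in mirror image. The hand drawn is arbitrary, and either enantiomer can take either path. We walk round the ring. C1 carries the methyl group and is bonded to C2 and to the carbonyl carbon C7. C2 is double-bonded to C5, C5 holds the fluorophenyl group, C4 is the methylene carbon between C5 and C7, and O8 is the carbonyl oxygen on C7.

Both paths do the same work on the bonds, written out for the E-alkene path as `C[C@@H:1]1[CH:2]=[C:5](c2ccc(F)cc2)[CH2:4][C:7]1=[O:8]>>C/[CH:1]=[CH:2]/[C:5](c1ccc(F)cc1)=[CH2:4].[C-:7]#[O+:8]`. The bonds C1-C7 and C4-C7 break, and C7 leaves with O8 as carbon monoxide, `[C-:7]#[O+:8]`. C7 is the atom to watch: it holds C1, C4 and O8 in the ring ketone, and O8 alone in carbon monoxide. The remaining carbons C1, C2, C5 and C4 make up a four-carbon chain. C1-C2 rises to a double bond, C5-C4 rises to a double bond, and C2-C5 drops to a single bond, while C7-O8 rises to a triple bond in the carbon monoxide. C4 goes from a ring methylene to the methylene end of the diene. The methyl group and the fluorophenyl group stay where they are, and their bonds are absent from our list of changes.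

The list of bonds gives us nothing to tell the paths apart. They go by name, and the name comes from the new double bond. In `[CH2:4]=[C:5](/[CH:2]=[CH:1]/C)c1ccc(F)cc1`, the E-alkene, the methyl group on C1 and the carbon C5 stand on opposite sides of C1-C2. In `C=C(/C=C\C)c1ccc(F)cc1`, the Z-alkene, they stand on the same side.

A word on our bookkeeping: charges are IAO charges and bond orders are Wiberg bond orders in the IAO basis, at B3LYP-D3(BJ)/def2-SVP. Now the open questions go on the board. Where does each transition state stand between ring and products? How high is each barrier, and how large is the gap between them? How evenly do the two breaking bonds go on each path? And what separates the two sets of products in energy?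

Each path is one reaction step in the calculation, from the ring ketone to a diene and carbon monoxide, with one transition state between them. So where do these saddle points stand? The transition state is central in both paths.

Now the heights. Barriers are counted from the reactant at its lowest located minimum; unless something else is named they are given in electronic energy, in the gas phase, at ωB97M-V/def2-TZVP//B3LYP-D3(BJ)/def2-SVP. Setting the two paths side by side, from the E-alkene path to the Z-alkene path the barrier in electronic energy above the reactant at its lowest located minimum at ωB97M-V/def2-TZVP//B3LYP-D3(BJ)/def2-SVP in the gas phase goes up by 5.3 kcal/mol, from 55.1 kcal/mol to 60.4 kcal/mol. For the verdict between the two, the E-alkene path is favoured over the Z-alkene path, of the paths computed.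

What sets the two transition states apart? We go back to the pair of breaking bonds and ask how evenly they have gone, and here the synchronicity at the Z-alkene transition state, 1.00, is larger than that at the E-alkene transition state, 0.93. On the Z-alkene path we can name the pair directly: C4-C7 and C1-C7 are about equally far along at the Z-alkene transition state. Turning to the atoms at those bonds, the two paths are about the same in the mean share of their change in bond order that the two breaking bonds have made, the charge on C1, the charge on C4 and the charge on C7, all at the transition state.

There remains the end of each arrow. Both arrows finish with carbon monoxide, and the dienes differ at the C1-C2 double bond alone. What does the calculation have for the two sides of each reaction? The reaction energy in electronic energy between the separate, relaxed molecules of the two sides at ωB97M-V/def2-TZVP//B3LYP-D3(BJ)/def2-SVP in the gas phase on the E-alkene path, 24.8 kcal/mol, is lower than that on the Z-alkene path, 27.3 kcal/mol.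

Last, the same two barriers at the level that supplied the geometries: the barrier in electronic energy above the reactant at its lowest located minimum at B3LYP-D3(BJ)/def2-SVP in the gas phase on the Z-alkene path, 58.1 kcal/mol, is higher than that on the E-alkene path, 53.1 kcal/mol.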